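At the reactant end of the path, every bond of the ring still has the order drawn for it. The reaction as drawn is `CO[C:8]1=[C:5](C=O)[CH2:3][C:2](=O)[O:4][CH2:6]1>>CO[C:8]([C:5](C=O)=[CH2:3])=[CH2:6].O=[C:2]=[O:4]`. The step drawn here, read from left to right, is a retro-hetero-Diels-Alder loss of carbon dioxide from a 3,6-dihydro-2-pyranone to a diene.

The reactant, `CO[C:8]1=[C:5](C=O)[CH2:3][C:2](=O)[O:4][CH2:6]1`, is a six-membered ring, and a walk around it passes through C8, C5, C3, C2, O4 and C6 and returns to C8. C8 and C5 are joined by the one carbon-carbon double bond of the ring. C3 and C6 are methylene carbons, each bearing two hydrogens. C2 is the carbonyl carbon of the ring ester, doubly bonded to an oxygen outside the ring, and O4 is the ring oxygen of that ester, tied to C2 on one side and to C6 on the other.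

The substituents stand on the two alkene carbons. C8 bears a methoxy group, attached through its oxygen, and C5 bears a formyl group, attached through its carbonyl carbon. Neither C8 nor C5 carries a hydrogen. The methoxy group thus sits on the ring neighbour of C6, and the formyl group sits on the ring neighbour of C3.

Two bonds break in this step: C3-C2 and C6-O4. Both are single bonds of the ring, and they flank the O4-C2 link. Cutting them releases C2, O4 and the carbonyl oxygen as carbon dioxide, `O=[C:2]=[O:4]`, and O4-C2 rises to a double bond. Among the four remaining ring carbons, C3-C5 rises to a double bond and C8-C6 rises to a double bond, while C5-C8 drops to a single bond. The two methylene carbons thus become the terminal methylene ends of the diene, `[CH2:3]=[C:5](C=O)[C:8](=[CH2:6])OC`, and its inner carbons C5 and C8 keep the formyl and methoxy groups. Every connection on the product side already exists in the reactant, and the step joins no pair of atoms that were unbonded there. At the product end the ring is gone, and two separate molecules stand in its place.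

Energies are electronic, at B3LYP-D3(BJ)/def2-SVP in the gas phase, counted from the minimum at the reactant end of the path; how far a bond has come means the share made of its change in Wiberg bond order between the path's two ends. The barrier comes to 45.8 kcal/mol, the reaction energy to -0.4 kcal/mol. The saddle point has C3-C2 at 1.74 Å (bond order 0.64) and C6-O4 at 2.19 Å (bond order 0.30). There the two breaking bonds have come 52% of their way on the mean; in its class, 409 steps computed alike, the median is 53% and eight of ten lie between 50% and 56%: this step lies inside that span. Up to a reaction energy of -0.4 kcal/mol, their median, these steps make up the half with the lower reaction energies, with saddle points at a median of 53%; the other half at 54%: within a point of each other: in this class the two halves do not part; this step is of the half with the lower reaction energies. Beside two other classes computed alike, from the most downhill on, each with its median reaction energy and the median of how far the bonds have come at its saddle points: a 1,3-dipolar cycloaddition of a nitrile imine to an alkene, 273 steps: -56.0 kcal/mol, 23%; a 6 pi electrocyclic ring closure, 174 steps: -22.7 kcal/mol, 40%; this step's class, 409 steps: -0.4 kcal/mol, 53%. In 0 of every 100 steps of this step's class the bond that stands in C3-C2's place is further along at the saddle point than the one in C6-O4's, in 100 the other way round; in 0 the two are level or no call can be made; in this step C6-O4 is the further along. A next step of this step's class has 3 points to allow for around the class's median: eight of ten or more of its steps keep within that.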